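`C/[N:5]=[C:6](C)/[CH:3]=[C:8](/C)[O:2][C:9](C)=O`

Reading the groups off the drawing: a methyl group on N5, one on C6, one on C8, and on O2 an acetyl group, joined through its carbonyl carbon C9: `C/[N:5]=[C:6](C)/[CH:3]=[C:8](/C)[O:2][C:9](C)=O>>C[N:5](/[C:6](C)=[CH:3]\[C:8](C)=[O:2])[C:9](C)=O`. The step drawn here, read from left to right, is a 1,5-shift of an acyl group from oxygen to nitrogen.

The reactant is an open chain of five atoms, N5, C6, C3, C8 and O2, with the acetyl group on the oxygen end. N5 is an imine nitrogen: it carries its methyl group and is double-bonded to C6. C6 carries a methyl group and joins C3 by a single bond. C3 is the one carbon of the chain with a hydrogen on it, and it is double-bonded to C8. C8 carries a methyl group and O2, and O2 is the ester oxygen of an enol ester. C9 carries a methyl group and a carbonyl oxygen on both sides of the arrow. Neither molecule holds a ring.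

Now the bonds. N5-C9 forms. O2-C9 breaks. Along the chain, four bonds change order. C6-C3 rises to a double bond. C8-O2 rises to a double bond. N5-C6 drops to a single bond. C3-C8 drops to a single bond.

In the product `C[C:8](=[O:2])/[CH:3]=[C:6](/C)[N:5](C)[C:9](C)=O` the acetyl group stands on N5, which now bears three carbons: its methyl carbon, C6 and C9. O2 is a ketone oxygen on C8.

Both barriers are electronic energies in the gas phase, counted from the reactant at its lowest located minimum, on geometries from B3LYP-D3(BJ)/def2-SVP. 5.9 kcal/mol at B3LYP-D3(BJ)/def2-SVP, 8.0 kcal/mol at ωB97M-V/def2-TZVP: this step's barrier moves by +2.1 kcal/mol between the two. That move has a median of +2.3 kcal/mol in its class (96 steps computed alike) and runs from +1.2 kcal/mol to +3.1 kcal/mol in eight of ten: this step lies inside that span. What to allow for on a next step of this class computed alike: 1.1 kcal/mol around the barrier at B3LYP-D3(BJ)/def2-SVP with the class's median added, as in eight of ten or more of these steps. For this step the sum is 8.2 kcal/mol and the barrier at ωB97M-V/def2-TZVP 8.0 kcal/mol: 0.2 kcal/mol apart, within the allowance; with nothing added the two barriers lie 2.1 kcal/mol apart; this step is one of the 96 steps counted.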